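Take nothing on trust, the drawing included, and begin with the drawing itself: `N#Cc1cccc([C:9]#[N+:6][O-:3])c1.C[C:2]#[C:7]CO>>C[c:2]1[o:3][n:6][c:9](-c2cccc(C#N)c2)[c:7]1CO`.

Look at what sits on the reacting atoms. On the left, C9 carries a benzene ring, and that ring bears a cyano group in the meta position. C9 is tied to N6 by a triple bond, and N6 carries O3. The formal charges are plain to read: plus on N6, minus on O3. In the second molecule C7 and C2 share a triple bond. C2 bears a methyl group, and C7 bears a hydroxymethyl group.

The step drawn here, read from left to right, is a 1,3-dipolar cycloaddition of a nitrile oxide to an alkyne.

Now the right-hand side. The product as drawn holds a new ring of five atoms. Going round it, one meets C2, O3, N6, C9 and C7. Three of these atoms come from one molecule and two from the other. Two bonds form: C9-C7 and O3-C2. So the carbon with the benzene ring is joined to the carbon with the hydroxymethyl group, and the oxygen is joined to the carbon with the methyl group. C9-N6 and C7-C2, triple bonds on the left, are ring bonds on the right. The formal charges on N6 and O3 are absent from the product. The cyano group, the methyl group and the hydroxymethyl group are drawn alike on both sides, and no hydrogen changes its partner.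

That much the drawing gives. It holds no energy and no distance, and a sceptic wants both. Three things stay open: where the atoms stand along the path, where the transition state lies, and how high it is.

On what terms do the numbers come? Here the level is B3LYP-D3(BJ)/def2-SVP in the gas phase, energies are told in electronic energy and a barrier is measured from the complex of the two partners, save where something else is named. By bond order is meant the Wiberg bond order in the IAO basis.

What do C9-C7 and O3-C2 measure near the start of the stretch in which the bonds change, and at what energy? Once 3% of the stretch of the path in which the bonds change lies behind, the electronic energy at B3LYP-D3(BJ)/def2-SVP in the gas phase has come to 13.7 kcal/mol above the complex of the two partners; C9-C7 measures 2.54 Å (bond order 0.07), O3-C2 measures 2.50 Å (0.07).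

Where on that stretch does the transition state lie? 25% of the stretch of the path in which the bonds change lies before the transition state. How far have the bond changes come there? Judged by how far the bond changes have come at the transition state, 19% on average (under 40% early, over 60% late), the transition state is early; the per cent of the stretch says where it lies on the way, which is another measure. And how high is it? The calculation finds an 18.1 kcal/mol barrier in electronic energy above the complex of the two partners at B3LYP-D3(BJ)/def2-SVP in the gas phase. Beside that figure stands a 20.6 kcal/mol barrier in electronic energy above the complex of the two partners at ωB97M-V/def2-TZVP//B3LYP-D3(BJ)/def2-SVP in the gas phase. The path has a single stage.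

What do C9-C7 and O3-C2 measure at the far edge of the stretch, and at what energy? Once 98% of the stretch of the path in which the bonds change lies behind, the electronic energy at B3LYP-D3(BJ)/def2-SVP in the gas phase has come to 58.8 kcal/mol below the complex of the two partners; C9-C7 measures 1.52 Å (bond order 1.14), O3-C2 measures 1.45 Å (1.05). The path goes on beyond the point at 98% of that stretch: the energy there is still 15.4 kcal/mol above the minimum at the product end of the path. The step as a whole carries a reaction energy of -74.2 kcal/mol in electronic energy between the minima at the two ends of the path at B3LYP-D3(BJ)/def2-SVP in the gas phase.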